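`C[C:1]1=[CH:8]C[CH:9]=[CH:7]1.O=C[C:2](F)=[CH2:3]`

Six atoms make the ring in which the bonds change: C8, C1, C7, C9, C3 and C2, in that order around. Four of them come from the diene, two from the alkene `[CH2:3]=[C:2](F)C=O`. The ring of the diene also holds a methylene carbon joining C8 to C9. C2 bears the fluorine and the formyl group, and C3 is the methylene end. C8-C2 forms and C9-C3 forms. C1-C7 rises to a double bond. C8-C1 drops to a single bond, C7-C9 drops to a single bond, and C2-C3 drops to a single bond.

The one change is the group on C1. The methyl member starts from `C[C:1]1=[CH:8]C[CH:9]=[CH:7]1`, the chloro member from `Cl[C:1]1=[CH:8]C[CH:9]=[CH:7]1`, and the alkene stays as it is. C1 is itself one of the six atoms. It takes no new bond to the alkene, but both of its ring bonds change order, and it is bonded directly to C8, one of the two diene carbons that take a new bond. C9 stands two ring bonds away from C1, with C7 between them.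

Open questions: does swapping methyl for chloro on C1 move the barrier, and by how much? Does it touch C8-C2, the new bond next door, or C9-C3 at the other end? Do the charges on the reacting carbons shift? Where does the step end in each case?

What follows is electronic energy at ωB97M-V/def2-TZVP on geometries from B3LYP-D3(BJ)/def2-SVP in the gas phase wherever nothing else is named, with each barrier counted from the separated molecules. The calculation comes to an 11.6 kcal/mol barrier in electronic energy above the separated molecules at ωB97M-V/def2-TZVP//B3LYP-D3(BJ)/def2-SVP in the gas phase for the methyl member. Next to it stands a 12.6 kcal/mol barrier in electronic energy above the separated molecules at ωB97M-V/def2-TZVP//B3LYP-D3(BJ)/def2-SVP in the gas phase for the chloro member. Put as one difference, the barrier in electronic energy above the separated molecules at ωB97M-V/def2-TZVP//B3LYP-D3(BJ)/def2-SVP in the gas phase of the chloro member lies 1.1 kcal/mol above that of the methyl member.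

Now the transition states. The bond orders are of Wiberg's kind, in the IAO basis and the charges are IAO charges, at B3LYP-D3(BJ)/def2-SVP. Where on the path does each member's saddle point stand? The transition state is early in both members.

The bond beside the group comes up next: C8-C2, closing at the carbon bonded to C1, set against C9-C3 at the other end of the diene. Which of the two new bonds has come further with methyl on C1? At the transition state of the methyl member, C8-C2 is less advanced than C9-C3. And with chloro on C1? At the transition state of the chloro member, C8-C2 is less advanced than C9-C3.

Member against member, at the four carbons that take a new bond: the two members are about the same in the share of its change in bond order that C8-C2 has made, the share of its change in bond order that C9-C3 has made, the charge on C8, the charge on C9, the charge on C2 and the charge on C3, all at the transition state.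

Where does the step end? Both members close to a bicyclic product, `C[C:1]1=[CH:7][C@@H:9]2C[C@H:8]1[C@@:2](F)(C=O)[CH2:3]2` and `O=C[C@:2]1(F)[CH2:3][C@H:9]2[CH:7]=[C:1](Cl)[C@@H:8]1C2`, with the group still on C1 and C1-C7 now the double bond. In the calculation, the reaction energy in electronic energy between the separate, relaxed molecules of the two sides at ωB97M-V/def2-TZVP//B3LYP-D3(BJ)/def2-SVP in the gas phase for the chloro member, -32.5 kcal/mol, is higher than that for the methyl member, -33.8 kcal/mol.

Back to the two barriers once more: the barrier in electronic energy above the separated molecules at B3LYP-D3(BJ)/def2-SVP in the gas phase for the chloro member, 5.5 kcal/mol, is higher than that for the methyl member, 4.1 kcal/mol.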